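The bonds to make and to change can be read straight from the drawing, `COC(=O)C[C:2]#[N+:7][S-:6].CS[C:3](C)=[CH2:8]>>COC(=O)C[C:2]1=[N:7][S:6][CH2:8][C@:3]1(C)SC`. Two new bonds form, C2-C3 and S6-C8. No bond breaks. C2-N7 is a triple bond on the left and a double bond on the right, and C3-C8 is a double bond on the left and a single bond on the right.

Take the reactants one at a time. `COC(=O)C[C:2]#[N+:7][S-:6]` is a chain: a methyl ester, a methylene carbon, then C2, N7 and S6 in a row. N7 carries a formal plus charge and S6 a formal minus charge, and S6 is bonded to N7 alone. The other reactant, `CS[C:3](C)=[CH2:8]`, is an alkene. C3 is its substituted end, with a methyl group and a methylthio group on it, and C8 is its methylene end.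

Now join the ends. The drawing puts S6 on the methylene end C8 and C2 on the substituted end C3. Three atoms from one reactant and two from the other make the five-membered ring of `COC(=O)C[C:2]1=[N:7][S:6][CH2:8][C@:3]1(C)SC`, which runs C2, N7, S6, C8, C3 and back to C2. Neither N7 nor S6 carries a formal charge in this ring. C2 keeps the side chain with the ester and is double-bonded to N7, and S6 is bonded to N7 and C8. C3 now holds four different groups, namely the methyl group, the methylthio group, C2 and C8, and it is drawn as a single stereocentre. The product has two sulfur atoms, S6 in the ring and the methylthio sulfur outside it. The ester group and its methylene link take no part in the bond changes. What I want to know next is how high the barrier to this ring formation stands.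

No structure was relaxed in a solvent: each number there rests on single points at the gas-phase geometries and is set against the gas phase; energies are electronic, at B3LYP-D3(BJ)/def2-SVP, the barrier counted from the complex of the two partners; 0.5 kcal/mol or less counts as about the same. The calculation gives this step a barrier of 18.5 kcal/mol in the gas phase. In the conductor-like model acetonitrile raises the barrier by 1.5 kcal/mol and toluene raises it by 0.7 kcal/mol. In SMD acetonitrile raises the barrier by 1.8 kcal/mol and toluene raises it by 1.0 kcal/mol. The conductor-like model and SMD lie within 0.5 kcal/mol of each other in the barrier, for each solvent. The charges are IAO charges. The labelled atoms are, as drawn, C2, N7 and S6 of the chain and C3 and C8 of the alkene: C2-C3 and S6-C8 form, C2-N7 drops to a double bond and C3-C8 drops to a single bond. The labelled atoms bear about as much charge, whatever its sign, at the transition state as at the reactant end of the path. Of every 100 steps computed alike whose labelled atoms bear about as much charge, signs aside, at the transition state, acetonitrile in the conductor-like model lowers the barrier in 48, leaves it about the same in 35 and raises it in 17: this step is one of the 17 with the higher barrier; in SMD acetonitrile raises this step's barrier.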